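Two bonds have to be broken and two have to end up with a new bond order, all among the labelled atoms of this reaction: `COC(=O)c1ccc(-c2ccc(-[c:2]3[n:7][s:9][c:5](=O)[o:1]3)o2)cc1>>COC(=O)c1ccc(-c2ccc([C:2]#[N+:7][S-:9])o2)cc1.O=[C:5]=[O:1]`. As drawn, from left to right, this step is a loss of carbon dioxide from a 1,3,4-oxathiazol-2-one to a nitrile sulfide. C2-O1 breaks and S9-C5 breaks, and both lie in one five-membered ring made of C2, N7, S9, C5 and O1. No new connection between atoms forms.

The reactant is a single molecule with three rings in a row. At one end, a benzene ring carries a methyl ester group. At the opposite position of that benzene ring sits a furan ring, joined through a carbon next to the furan oxygen. The other carbon next to that oxygen carries C2 of the five-membered ring. In that ring, C2 stands between N7 and O1, N7 is bonded to S9, S9 is bonded to C5, and C5 closes the ring at O1. C5 also bears a carbonyl oxygen outside the ring, so its three neighbours are S9, O1 and that oxygen. C2 bears the furan ring, and neither N7 nor S9 carries a substituent.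

C5 departs with both of its oxygens as the small molecule, and C5-O1 rises to a double bond. In the large product, C2-N7 is a triple bond, C2 bears the furan ring, N7 carries a formal positive charge, and S9 stands at the end of the chain with a formal negative charge.

The geometries come from B3LYP-D3(BJ)/def2-SVP; the barriers, electronic energies in the gas phase, count from the reactant at its lowest located minimum. The barrier of this step: 42.5 kcal/mol at M06-2X/def2-TZVP; 43.6 kcal/mol at ωB97M-V/def2-TZVP; the move, +1.1 kcal/mol. The class's own record, 170 steps computed alike: a median move of +1.1 kcal/mol, eight of ten from +0.7 kcal/mol to +1.2 kcal/mol: this step lies inside that span. In eight of ten or more of these steps the class's median, added to the barrier at M06-2X/def2-TZVP, gave the barrier at ωB97M-V/def2-TZVP to within 0.4 kcal/mol: on a next step of the class computed alike allow for that much. For this step too the sum came within the allowance: 43.6 kcal/mol, 0.0 kcal/mol from its barrier at ωB97M-V/def2-TZVP; with nothing added the two barriers lie 1.1 kcal/mol apart; this step is one of the 170 steps counted.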